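`CCCc1ccc[n:4]c1.C[C:5](=[O:7])[O:9][OH:6]`

You have four bonds to keep in view, N4-O6 and H6-O7 to make, O6-H6 and O6-O9 to break, and here they are in the reaction as drawn: `CCCc1ccc[n:4]c1.C[C:5](=[O:7])[O:9][OH:6]>>CCCc1ccc[n+:4]([O-:6])c1.C[C:5]([OH:7])=[O:9]`. As drawn, from left to right, this step is an oxidation of a pyridine at nitrogen to its N-oxide by a peracid.

What are the two molecules on the left? `CCCc1ccc[n:4]c1` is a six-membered ring of five carbons and N4, with a propyl chain on one ring carbon and a single ring carbon between that position and N4. N4 is bonded to its two ring neighbours alone. The partner, `C[C:5](=[O:7])[O:9][OH:6]`, is peracetic acid: C5 carries a methyl group and a double bond to O7, O9 joins C5 to O6, and O6 holds H6.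

Where does each atom end up? O6 passes from O9 to N4, and in `CCCc1ccc[n+:4]([O-:6])c1` N4 bears a formal plus charge and O6 a formal minus charge. H6 passes from O6 to O7. And at C5? O9-C5 rises to a double bond and C5-O7 drops to a single bond, which leaves you with acetic acid, `CC(=O)O`.

Every barrier here is an electronic energy at B3LYP-D3(BJ)/def2-SVP; every structure stays as optimised in the gas phase; a solvent model changes the energy alone; barriers are heights above the separated molecules. From the gas phase to a conductor-like polarizable continuum model of toluene this step's barrier goes from 11.5 kcal/mol to 9.0 kcal/mol: a change of -2.5 kcal/mol. With 57 steps of this class counted, eight of ten shifts lie from -2.8 kcal/mol to -1.7 kcal/mol, around a median of -2.4 kcal/mol; this step belongs to those counted and lies within that span. Where a further step of this class comes in, the barrier in the conductor-like model of toluene is estimated as the one in the gas phase less 2.4 kcal/mol; that estimate has a margin of 0.7 kcal/mol (so far does the span reach from its median); the margin is as wide as the shift scatters in the class and says nothing of a model's accuracy. Carried out on this step, the rule gives 11.5 kcal/mol less 2.4 kcal/mol, that is 9.1 kcal/mol; computed in the conductor-like model of toluene, the barrier is 9.0 kcal/mol, so that 0.1 kcal/mol lies between the two, inside the margin; without the 2.4 kcal/mol of the rule the gap is 2.5 kcal/mol.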